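Which bonds change in the step `O/[CH:8]=[CH:4]\[CH3:6].CC1(N)[N:9]=[CH:2]1>>CC1(N)[NH:9][CH:2]1[CH:8](O)[CH:4]=[CH2:6]`, and how far apart do two kinds of calculation place its barrier? C2-C8 and N9-H6 have to be made, and C6-H6 has to be broken. The steps of its class are taken from two public data sets and computed anew: those in which the same pattern of bonds between the same elements forms, breaks and changes in order.

One reactant, `[CH3:6]/[CH:4]=[CH:8]\O`, is an enol of three carbons. C8 bears the hydroxyl group and one hydrogen and is double-bonded to C4, which bears one hydrogen and is joined to C6. C6 is the carbon of a methyl group, and H6 is one of its three hydrogens. As drawn, the hydroxyl group and the methyl group stand cis across the double bond between C8 and C4. The other reactant, `CC1(N)[CH:2]=[N:9]1`, is an azirine, a ring of three atoms: N9, C2 and an unlabelled carbon. N9 is double-bonded to C2, C2 bears one hydrogen, and the unlabelled ring carbon bears a methyl group and an amino group.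

C2-C8 forms between the hydroxyl-bearing end of the enol and the ring carbon of the carbon-nitrogen double bond. N9-H6 forms at the ring nitrogen, and C6-H6 breaks at the methyl end of the enol. Three further bonds change in order: C8-C4 drops to a single bond, C6-C4 rises to a double bond, and C2-N9 drops to a single bond. At the saddle point the reacting atoms form a ring of six atoms: H6, C6, C4, C8, C2 and N9. The product `[CH2:6]=[CH:4][CH:8](O)[CH:2]1[NH:9]C1(C)N` is an aziridine: N9 now bears the former H6, and C2 now bears C8, which carries the hydroxyl group, one hydrogen and a vinyl group built from C4 and C6.

Geometries from B3LYP-D3(BJ)/def2-SVP; on them electronic energies in the gas phase, barriers from the separated molecules. At B3LYP/def2-SVP this step's barrier is 24.7 kcal/mol, at B3LYP-D3(BJ)/def2-SVP 16.9 kcal/mol: a move by -7.8 kcal/mol. The class's own record, 52 steps computed alike: a median move of -6.9 kcal/mol, eight of ten from -8.7 kcal/mol to -5.7 kcal/mol: this step lies inside that span. Add the class's median to a barrier at B3LYP/def2-SVP: in eight of ten or more of these steps the sum lay within 1.8 kcal/mol of the barrier at B3LYP-D3(BJ)/def2-SVP; on a next step of the class allow for as much. For this step too the sum came within the allowance: 17.8 kcal/mol, 0.9 kcal/mol from its barrier at B3LYP-D3(BJ)/def2-SVP; with nothing added the two barriers lie 7.8 kcal/mol apart; this step is itself among the 52 steps counted.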